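`COc1ccc([C+]([CH:6]=[CH2:2])[CH:8]=[CH2:5])cc1>>COc1ccc(C2=[CH:8][CH2:5][CH2:2][CH+:6]2)cc1`

`CC(C)(C)[C+]([CH:6]=[CH2:2])[CH:8]=[CH2:5]>>CC(C)(C)C1=[CH:8][CH2:5][CH2:2][CH+:6]1`

The pair shown is made of two reactions of a single class: each time, from left to right as drawn, a 4 pi electrocyclic ring closure of a pentadienyl cation.

A single group separates the two structures: the 4-methoxyphenyl member carries a 4-methoxyphenyl ring where the tert-butyl member carries a tert-butyl group. The left-hand side of each reaction is an open-chain cation. Its formal positive charge lies on an unlabelled central carbon, which bears the changed group and two arms of two carbons each, one made up of C6 and C2, the other of C8 and C5, each arm with a carbon-carbon double bond. Each right-hand side is a cation with a five-membered ring. For both members the right-hand side has a new bond, C2-C5, which joins the ends of the two arms. C2-C6 drops to a single bond, and C8-C5 drops to a single bond. The double bond of the right-hand side lies between the central carbon and C8, and the formal positive charge lies on C6. On both sides of both reactions the changed group stands on the central carbon, next to C6 and C8 and further off from C2 and C5. The 4-methoxyphenyl member attaches there through a ring carbon with the methoxy group para to it, the tert-butyl member through its quaternary carbon.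

At neither level is a structure relaxed again: reactants and products stand as optimised at B3LYP-D3(BJ)/def2-SVP; the reaction energies compared are electronic ones, for the gas phase; two reaction energies within 1.0 kcal/mol of each other are too close to call; otherwise the more negative one is named as the lower; for both members the reaction energy is taken between the reactant and the product, each at its lowest located minimum, right-hand side less left-hand side.

At B3LYP/def2-SVP the reaction energy of the 4-methoxyphenyl member is -3.5 kcal/mol and that of the tert-butyl member -20.4 kcal/mol; the difference comes to 16.9 kcal/mol, and the lower value belongs to the tert-butyl member.

For the reaction energy at B3LYP-D3(BJ)/def2-SVP the calculation returns -2.8 kcal/mol for the 4-methoxyphenyl member and -19.5 kcal/mol for the tert-butyl member: a difference of 16.7 kcal/mol, and the tert-butyl member lies lower.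

The tert-butyl member's reaction energy less the 4-methoxyphenyl member's equals the energy of an exchange on paper, in which the tert-butyl member's reaction runs forwards and the 4-methoxyphenyl member's backwards.

On going from B3LYP/def2-SVP to B3LYP-D3(BJ)/def2-SVP the reaction energy of the 4-methoxyphenyl member shifts by +0.7 kcal/mol, the one of the tert-butyl member by +0.9 kcal/mol; the difference reads -16.9 kcal/mol at B3LYP/def2-SVP and -16.7 kcal/mol at B3LYP-D3(BJ)/def2-SVP and so changes by 0.2 kcal/mol.

For this class the count runs over 48 pairs, which draw on 35 reactions: 0.4 kcal/mol is the median size of a difference's change, 0.7 kcal/mol that of a reaction energy's shift; in eight pairs out of ten the change is 0.8 kcal/mol or less; 46 pairs can be ranked at B3LYP/def2-SVP, and at B3LYP-D3(BJ)/def2-SVP the ranking is unchanged in 46, reversed in none and lost, as too close, in none; the pairs counted for the class include this pair.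

On a further pair from this class, the difference at B3LYP/def2-SVP is kept as the estimate at B3LYP-D3(BJ)/def2-SVP, with 0.8 kcal/mol either way covering eight cases out of ten; the lower member stays the lower in 46 of 46 pairs that can be ranked; for a single reaction energy the median shift is 0.7 kcal/mol: above a difference's 0.4 kcal/mol, yet under twice that; the 0.8 kcal/mol reflects how the differences scatter, not how accurate either level is.

Carried over unchanged, this pair's difference would be off by 0.2 kcal/mol, within the 0.8 kcal/mol allowed; and the tert-butyl member keeps the lower reaction energy from B3LYP/def2-SVP to B3LYP-D3(BJ)/def2-SVP.

How often such an estimate holds was counted on some computed cases of the class; for further cases it may hold less often.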